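`CC[C@@:6]1(C2CCCC2)[CH2:5][C:4](=O)[O:8]1>>CC[C:6](C1CCCC1)=[CH2:5].O=[C:4]=[O:8]`

`CC[C@@:6]1(CC(=O)OC)[CH2:5][C:4](=O)[O:8]1>>CC[C:6](CC(=O)OC)=[CH2:5].O=[C:4]=[O:8]`

The two reactions drawn here belong to one class: read from left to right, each is a loss of carbon dioxide from a beta-lactone ([2+2] cycloreversion to an alkene).

The cyclopentyl member and the (methoxycarbonyl)methyl member differ in one substituent on C6: a cyclopentyl ring in the former, a (methoxycarbonyl)methyl group in the latter. Each reactant contains a four-membered lactone ring made up of C4, C5, C6 and O8. C4 is the ring's carbonyl carbon and carries an exocyclic oxygen, C5 is a ring methylene, and O8 is the ring oxygen joining C4 to C6. Besides its ring bonds to C5 and O8, C6 carries an ethyl group and the varied group. The varied group thus sits directly on an atom that loses a bond. In the cyclopentyl member, a carbon of the cyclopentane ring is attached to C6; in the (methoxycarbonyl)methyl member, a methylene is attached to C6, and the ester group stands on that methylene. In both reactions, two ring bonds break, C5-C4 and C6-O8, which lie opposite each other in the ring. C5-C6 rises to a double bond, and O8-C4 rises to a double bond. The products are carbon dioxide, which holds C4, O8 and the exocyclic oxygen, and an alkene with a terminal methylene at C5 and with the ethyl and varied groups on C6.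

No structure is optimised anew for either level: the geometries are those of B3LYP-D3(BJ)/def2-SVP; a barrier means, for both members, the height above the reactant at its lowest located minimum; the barriers are given in electronic energy, in the gas phase; which barrier is the lower is said only for gaps over 1.0 kcal/mol.

The cyclopentyl member's barrier stands at 32.7 kcal/mol and the (methoxycarbonyl)methyl member's at 36.3 kcal/mol at B3LYP/def2-SVP: the two lie 3.6 kcal/mol apart, and the cyclopentyl member has the lower barrier.

At B3LYP-D3(BJ)/def2-SVP, the cyclopentyl member has a barrier of 31.9 kcal/mol and the (methoxycarbonyl)methyl member one of 35.1 kcal/mol: the cyclopentyl member has the lower barrier, by 3.2 kcal/mol.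

Between B3LYP/def2-SVP and B3LYP-D3(BJ)/def2-SVP the two barriers move by -0.8 kcal/mol (the cyclopentyl member) and -1.2 kcal/mol (the (methoxycarbonyl)methyl member); the gap, the (methoxycarbonyl)methyl member's barrier less the cyclopentyl member's, goes from +3.6 kcal/mol to +3.2 kcal/mol: a move of 0.4 kcal/mol.

Among 196 counted pairs that 106 reactions of the class form, the same change of level moves a barrier by 0.7 kcal/mol in the median and a pair's gap by 0.2 kcal/mol, sizes without sign; eight of ten gaps move by 0.4 kcal/mol or less; the order that is called at B3LYP/def2-SVP, in 147 pairs, stands at B3LYP-D3(BJ)/def2-SVP in 144, is turned round in none and is too close to call in 3; this pair is one of those counted.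

As for a further pair of this class, the estimate of the gap at B3LYP-D3(BJ)/def2-SVP is the gap at B3LYP/def2-SVP, to within 0.4 kcal/mol in eight cases of ten; a single barrier is another matter: its median move, 0.7 kcal/mol, is at least twice the gap's, 0.2 kcal/mol; these numbers are on the change of level alone, not on how true either level is.

With 0.4 kcal/mol, the move of this pair's gap lies within the allowance of 0.4 kcal/mol; the order of the two holds, with the cyclopentyl member the lower at B3LYP/def2-SVP as at B3LYP-D3(BJ)/def2-SVP.

How often such an estimate holds was counted on some computed cases of the class; for further cases it may hold less often.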